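Notes on one swapped group. Start with the dienophile, common to both reactions: `O=[N+]([O-])/[CH:4]=[CH:1]/C(F)(F)F`. It carries a nitro group on C4 and a trifluoromethyl group on C1, and those two alkene carbons are the ones that take up new bonds. Now the diene. In the fluoro member it is `[CH2:8]=[CH:6][C:5](=[CH2:3])F`, with fluorine on the inner carbon C5. In the methyl member it is `[CH2:8]=[CH:6][C:5](=[CH2:3])C`, with a methyl group on that same C5. Those two groups are the entire difference between the reactions. The fluoro reaction as drawn, with labels: `F[C:5]([CH:6]=[CH2:8])=[CH2:3].O=[N+]([O-])/[CH:4]=[CH:1]/C(F)(F)F>>O=[N+]([O-])[C@H:4]1[CH2:3][C:5](F)=[CH:6][CH2:8][C@@H:1]1C(F)(F)F`. Reading it off, C8-C1 forms and C3-C4 forms, so a six-membered ring closes, and the ring double bond ends up between C5 and C6. C5 itself takes on no new partner, but it is bonded to C3, which does. The varied group therefore sits next to a reacting atom, and C8 is the other end of the diene.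

The forecaster reasoned that a methyl group on the inner diene carbon would act as a net electron donor. It reasoned that this donation would raise the diene's occupied frontier orbital and would strengthen the interaction with the low-lying empty orbital of the dienophile. The forecaster argued that fluorine would behave differently. It thought that the inductive pull of fluorine would outweigh the weak donation from its lone pair and would lower that occupied orbital. The forecaster concluded that a fluorinated diene would be the poorer partner. The forecaster expected the methyl member to have the lower barrier. It also guessed how wide the gap would be, and it judged that one remote substituent would act in a clear direction.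

The level is ωB97M-V/def2-TZVP//B3LYP-D3(BJ)/def2-SVP in the gas phase, the energies are given in electronic energy and a barrier is counted from the separated molecules, unless something else is named. The blind forecast that the methyl member would have the lower barrier holds: the barrier in electronic energy above the separated molecules at ωB97M-V/def2-TZVP//B3LYP-D3(BJ)/def2-SVP in the gas phase for the methyl member, 11.9 kcal/mol, is lower than that for the fluoro member, 13.9 kcal/mol. On the size of the gap, the blind forecast of 2.0 kcal/mol for the gap by which the methyl member would lie below the other, both barriers taken in electronic energy above the separated molecules at ωB97M-V/def2-TZVP//B3LYP-D3(BJ)/def2-SVP in the gas phase, came out exactly right, which counts as a hit. Written from the fluoro side, the barrier in electronic energy above the separated molecules at ωB97M-V/def2-TZVP//B3LYP-D3(BJ)/def2-SVP in the gas phase of the fluoro member lies 2.0 kcal/mol above that of the methyl member. Reading the same pair at the level used for the geometries, the barrier in electronic energy above the separated molecules at B3LYP-D3(BJ)/def2-SVP in the gas phase for the fluoro member, 6.3 kcal/mol, is higher than that for the methyl member, 3.9 kcal/mol.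

Now the transition states. Both members are taken on the exo path, and in each one the reacting atoms form a ring of six. Bond orders are Wiberg bond orders in the IAO basis and charges are IAO charges, at B3LYP-D3(BJ)/def2-SVP. The group on C5 stands next to C3. The bond to look at next is C3-C4, and beside it C8-C1 at the other end of the diene. C8-C1 at the transition state of the methyl member, 2.17 Å, is shorter than C3-C4, 2.41 Å. C8-C1 at the transition state of the fluoro member, 2.17 Å, is shorter than C3-C4, 2.40 Å. How far along the path do the two sit? The transition state is early in both members. The two members are about the same in the C8-C1 distance, the C3-C4 distance, the charge on C8, the charge on C1 and the charge on C4, all at the transition state.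

Where does each step end? The reaction energy in electronic energy between the separate, relaxed molecules of the two sides at ωB97M-V/def2-TZVP//B3LYP-D3(BJ)/def2-SVP in the gas phase for the methyl member, -55.6 kcal/mol, is lower than that for the fluoro member, -53.7 kcal/mol.

Back at the transition state, the atom next to the varied group is C3. The charge on C3 at the transition state of the methyl member, -0.25 e, is more positive than that at the transition state of the fluoro member, -0.30 e. Does the charge on C3 go along with the barrier in this pair?

In this pair the lower barrier in electronic energy above the separated molecules at ωB97M-V/def2-TZVP//B3LYP-D3(BJ)/def2-SVP in the gas phase goes with the less negative charge on C3 at the transition state.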